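`Br[C:1]([CH:10]=[C:9]=[O:3])=[O:5].C[C:7](C(F)(F)F)=[O:8]`

What has to happen before these two molecules become one ring? Two bonds have to be made: O5-C7 forms and C9-O8 forms. No bond is cut outright. The partners are `Br[C:1]([CH:10]=[C:9]=[O:3])=[O:5]` and `C[C:7](C(F)(F)F)=[O:8]`, and the result is `C[C@:7]1(C(F)(F)F)[O:5][C:1](Br)=[CH:10][C:9](=[O:3])[O:8]1`. In the drawn structures O5-C1 drops to a single bond, C7-O8 drops to a single bond, C10-C9 drops to a single bond, and C1-C10 rises to a double bond. O3 stays outside the ring as a carbonyl oxygen. The ring of the drawn product has six members: two oxygens and four carbons. C7 carries the methyl group and the trifluoromethyl group, and C1 keeps its bromine.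

How high is the saddle point of this step? That question cannot be answered until another is settled: high above what, and in which kind of energy? A convention comes first: energies are given in electronic energy at ωB97M-V/def2-TZVP//B3LYP-D3(BJ)/def2-SVP in the gas phase, unless something else is named, and a barrier is counted from the separated molecules. With that fixed, the calculation finds a barrier of 7.6 kcal/mol in electronic energy above the separated molecules at ωB97M-V/def2-TZVP//B3LYP-D3(BJ)/def2-SVP in the gas phase.

Is that the only honest number for this saddle point? From where else can the count start, once the two molecules have met? The computed answer is a barrier of 13.3 kcal/mol in electronic energy above the complex of the two partners at ωB97M-V/def2-TZVP//B3LYP-D3(BJ)/def2-SVP in the gas phase. How far apart do the two starting points lie at the level of the geometries themselves? There, counted from the complex of the two partners the barrier in electronic energy at B3LYP-D3(BJ)/def2-SVP in the gas phase is 7.4 kcal/mol higher than counted from the separated molecules. One caution: in a basis of this size each partner borrows the other's basis functions once the two are close, which lowers the complex and the transition state by a few kcal/mol against the separated molecules (basis-set superposition).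

Next the sceptic asks what the number owes to the level chosen. The geometries stay as they are and only the energy is evaluated again. Side by side, the barrier in electronic energy above the separated molecules in the gas phase, always with the saddle point and the minima on both sides as optimised at B3LYP-D3(BJ)/def2-SVP, comes to 2.1 kcal/mol at B3LYP-D3(BJ)/def2-SVP, 7.8 kcal/mol at B3LYP-D3(BJ)/def2-TZVP, 8.9 kcal/mol at M06-2X/def2-TZVP, 4.7 kcal/mol at ωB97X-D/def2-SVP and 7.6 kcal/mol at ωB97M-V/def2-TZVP. What does each change amount to against the geometry's own level? With the functional kept, set against B3LYP-D3(BJ)/def2-SVP, B3LYP-D3(BJ)/def2-TZVP//B3LYP-D3(BJ)/def2-SVP raises the barrier, counted from the separated molecules, by 5.7 kcal/mol, both in electronic energy in the gas phase. For another functional, set against B3LYP-D3(BJ)/def2-SVP, M06-2X/def2-TZVP//B3LYP-D3(BJ)/def2-SVP raises the barrier, counted from the separated molecules, by 6.8 kcal/mol, both in electronic energy in the gas phase. Finally, set against B3LYP-D3(BJ)/def2-SVP, ωB97X-D/def2-SVP//B3LYP-D3(BJ)/def2-SVP raises the barrier, counted from the separated molecules, by 2.6 kcal/mol, both in electronic energy in the gas phase.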